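Which groups sit on the reacting atoms of `C[C:6]#[N+:5][C-:1](c1cccc(Cl)c1)[CH:2]=[CH2:4]>>C[C:6]1=[N:5][C:1](c2cccc(Cl)c2)=[CH:2][CH2:4]1`? A methyl group stands on C6, and C1 carries a chlorophenyl ring with its chlorine meta to the point of attachment. C2 bears one hydrogen and C4 bears two, with no other substituent on either.

The step drawn here, read from left to right, is a 1,5-electrocyclisation of a C-vinyl nitrile ylide.

How are the atoms of the reactant linked? They form an open chain that runs C4, C2, C1, N5, C6. The chain has a methylene end at C4, which is double-bonded to C2. C1 sits between C2 and N5 and bears the formal negative charge. N5 bears the formal positive charge and is joined to C6 by a triple bond. At the far end of the chain stands C6, the nitrile carbon.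

Which bonds change? One bond forms: C6-C4 is the new bond, and it joins the two ends of the chain. C1-C2 rises to a double bond. C2-C4 drops to a single bond. C6-N5 passes from a triple bond to a double bond. The bonds of the methyl group and of the chlorophenyl ring stay as drawn.

What is new in the product? The product `C[C:6]1=[N:5][C:1](c2cccc(Cl)c2)=[CH:2][CH2:4]1` holds a five-membered ring of four carbons and one nitrogen, and it bears no formal charge. In this ring C4 is a methylene group between C2 and C6, C6 carries the methyl group and a double bond to N5, and C1 carries the chlorophenyl ring and a double bond to C2.

Barriers from the reactant at its lowest located minimum, in electronic energy, in the gas phase, on geometries optimised at B3LYP-D3(BJ)/def2-SVP. This step's barrier reads 11.5 kcal/mol at B3LYP-D3(BJ)/def2-SVP and 10.9 kcal/mol at B3LYP-D3(BJ)/def2-TZVP, a move by -0.6 kcal/mol. That move has a median of -0.7 kcal/mol in its class (66 steps computed alike) and runs from -1.2 kcal/mol to -0.5 kcal/mol in eight of ten: this step lies inside that span. What to allow for on a next step of this class computed alike: 0.5 kcal/mol around the barrier at B3LYP-D3(BJ)/def2-SVP with the class's median added, as in eight of ten or more of these steps. On this step itself 11.5 kcal/mol with the median added gives 10.8 kcal/mol, 0.1 kcal/mol from the 10.9 kcal/mol at B3LYP-D3(BJ)/def2-TZVP: within that allowance; without the median added the miss is 0.6 kcal/mol; this step is one of the 66 steps counted.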